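A thiophene ring fused to a pyridine ring along a shared carbon-carbon edge forms the aromatic core of `c1cc(-c2sc3c(C(N)=O)cnc([NH:1][C@@H:10]4[C@@H:4]([NH:6][C@H:2]([CH3:7])[CH2:8][CH2:9]4)[CH3:5])c3c2)ccc1`. The thiophene ring carries a phenyl group on the carbon beside its sulfur atom, and the pyridine ring carries a carboxamide group. On the pyridine carbon next to the ring nitrogen, the amine nitrogen N1 links the core to C10 of a saturated piperidine ring. The neural network potential OrbMol v2 produced both energies and geometries. The moving part is this saturated ring, traced along the bonds C2-C8-C9-C10-C4-N6, with a further bond from N6 back to C2. The motion is a piperidine ring passing out of its chair. No bond forms or breaks, and the same drawing serves for start and end. Three ring carbons bear substituents and are stereocentres. The methyl group C7 sits on C2 and the methyl group C5 sits on C4, and these carbons flank the ring nitrogen N6, which bears H6. C10, the neighbour of C4, bears N1 and through it the entire aromatic core, while C8 and C9 carry only hydrogen atoms. The core, the phenyl group and the carboxamide group stand outside the moving part and ride on the ring at C10. The drawing leaves several matters open. Which way do the groups on C2, C10, C4 and N6 point in the starting chair? What form does the ring adopt on leaving it? How far does the puckering of the ring change along the path, and what happens to the geometry at N6? What does the passage cost in energy? The chair is the one in which C7 on C2 is equatorial, N1 on C10 is axial, C5 on C4 is equatorial and H6 on N6 is equatorial. A chair with an axial group need not be the lower of the ring's two chairs. The ring sets out as a chair and finishes as a boat-like form. In the chair the total pucker of the ring is 0.60 Å, at the transition state 0.60 Å, in the boat-like form 0.75 Å. The potential stands in for ωB97M-V with def2-TZVPD. The sum of the three bond angles at N6 is about 335° in the chair, 337° in the transition structure and about 340° in the boat-like form. Energies are gas-phase electronic energy, measured from the starting form, except where stated. The passage from the chair to the boat-like form crosses an 11.6 kcal/mol barrier in electronic energy, which corresponds to a barrier of 11.5 kcal/mol in free energy at 298 K, low modes treated after Grimme. The barrier belongs to a single initial conformer. Counted from the start, the final form is 8.0 kcal/mol higher in electronic energy. In free energy at 298 K, the end minus the start is 8.1 kcal/mol. The boat-like form faces a return barrier of 3.6 kcal/mol in electronic energy. The opposite chair lies beyond this step and was left out.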